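The groups on and next to the reacting atoms can be read from the reaction as drawn: `[CH:8]#[N+:4][NH-:5].CC(=O)O[C:7]1=[CH:1]CCC1>>CC(=O)O[C@:7]12CCC[C@H:1]1[NH:5][N:4]=[CH:8]2`. The step drawn here, read from left to right, is a 1,3-dipolar cycloaddition of a nitrile imine to an alkene. The nitrile imine, `[CH:8]#[N+:4][NH-:5]`, is a chain of three atoms, C8, N4 and N5, and hydrogen is the only substituent at either end. C8 carries one hydrogen and is joined to N4 by a triple bond. N4 carries the positive formal charge and bears no hydrogen, while N5 carries the negative formal charge and one hydrogen. The alkene, `CC(=O)O[C:7]1=[CH:1]CCC1`, is a five-membered carbon ring with its double bond between C7 and C1. C7 bears an acetoxy group through oxygen and has no hydrogen; C1 bears one hydrogen. Each of these two carbons is also bonded to a ring methylene, and three methylene groups complete the ring. The ester carbonyl, its methyl group and the three ring methylene groups are drawn alike on both sides. Two bonds form: C8-C7 joins the carbon end of the nitrile imine to the carbon bearing the acetoxy group, and N5-C1 joins the nitrogen end to the alkene carbon bearing hydrogen. C8-N4 drops to a double bond, and C7-C1 drops to a single bond. The product, `CC(=O)O[C@:7]12CCC[C@H:1]1[NH:5][N:4]=[CH:8]2`, holds a new five-membered ring of C7, C1, N5, N4 and C8, fused to the original carbon ring along C7-C1. C7 now bears the acetoxy group and C8, C1 bears N5 and its hydrogen, and N5 keeps its hydrogen. C7 and C1 are drawn as stereocentres. Both barriers are electronic energies in the gas phase, counted from the separated molecules, on geometries from B3LYP-D3(BJ)/def2-SVP. The barrier of this step: 13.1 kcal/mol at B3LYP/def2-SVP; 4.8 kcal/mol at B3LYP-D3(BJ)/def2-SVP; the move, -8.3 kcal/mol. Over 173 steps of the class, computed alike, that change has a median of -6.6 kcal/mol; its middle eight tenths run from -7.9 kcal/mol to -5.7 kcal/mol: this step lies under the lower end of that span. The barrier at B3LYP/def2-SVP with the class's median added came within 1.3 kcal/mol of the barrier at B3LYP-D3(BJ)/def2-SVP in eight of ten or more of these steps: allow for as much on a next step of the class. For this step the sum is 6.5 kcal/mol and the barrier at B3LYP-D3(BJ)/def2-SVP 4.8 kcal/mol: 1.7 kcal/mol apart, outside the allowance.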